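`C[C:2](=[CH2:6])[C-:4](c1cc(F)cc(F)c1)[N+:9](C)=[CH2:1]>>C[C:2]1=[C:4](c2cc(F)cc(F)c2)[N:9](C)[CH2:1][CH2:6]1`

`CCC[C-:4]([C:2](C)=[CH2:6])[N+:9](C)=[CH2:1]>>CCC[C:4]1=[C:2](C)[CH2:6][CH2:1][N:9]1C`

Taken from left to right as drawn, each of the two reactions is a 1,5-electrocyclisation of a C-vinyl azomethine ylide.

Both reactions have the same five-atom backbone, with C1, N9, C4, C2 and C6 bonded in that sequence, a methyl group on N9 and another on C2. On the left-hand side of each reaction this backbone is an open chain. C1 is a methylene end doubly bonded to N9, which carries a formal positive charge; C4 carries a formal negative charge; C6 is a second methylene end, doubly bonded to C2. On the right-hand side the backbone is a five-membered ring of C1, C6, C2, C4 and N9, and the formal charges are gone. C1-C6 forms as the new bond that closes this ring. N9-C1 drops to a single bond, C2-C6 drops to a single bond, and C4-C2 rises to a double bond.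

The two reactions differ in the group on C4. The 3,5-difluorophenyl member has there a phenyl ring with fluorine atoms at its two meta positions, and the propyl member has an unbranched three-carbon chain. On each side the group is bonded directly to C4, an atom whose bonds change. On the left-hand side C4 is the charged carbon between N9 and C2; on the right-hand side it is one end of the double bond C4-C2, in the ring and next to N9. C1 and C6, the ends of the new bond, each stand two bonds from C4, C1 through N9 and C6 through C2.

The structures of reactants and products were optimised once, at B3LYP-D3(BJ)/def2-SVP, and their harmonic frequencies come from that level too; two reaction energies within 1.0 kcal/mol of each other are too close to call; otherwise the more negative one is named as the lower; neither the level nor the medium changes: each number is a reaction energy at B3LYP-D3(BJ)/def2-SVP in the gas phase; both reaction energies are defined alike: the difference between the reactant and the product, each at its lowest located minimum, with the left-hand side subtracted; zero-point correction means adding, for each molecule, the energy that its harmonic vibrations keep at absolute zero.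

The 3,5-difluorophenyl member's reaction energy in electronic energy amounts to -43.2 kcal/mol, the propyl member's to -45.6 kcal/mol; the two differ by 2.4 kcal/mol, with the propyl member the lower.

Taken in the zero-point-corrected energy, the reaction energy is -41.0 kcal/mol in the 3,5-difluorophenyl member's case and -43.7 kcal/mol in the propyl member's; the two differ by 2.7 kcal/mol, with the propyl member the lower.

Subtracting the 3,5-difluorophenyl member's reaction energy from the propyl member's gives the energy of a formal exchange: the propyl member's reaction forwards, the 3,5-difluorophenyl member's backwards.

Between electronic energy and the zero-point-corrected energy the shifts in reaction energy are +2.2 kcal/mol for the 3,5-difluorophenyl member, +1.9 kcal/mol for the propyl member; the difference was -2.4 kcal/mol and becomes -2.7 kcal/mol: a change of 0.3 kcal/mol.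

For 154 counted pairs from 112 reactions of the class, the median shift of a reaction energy is 2.1 kcal/mol in size, the median change of a difference 0.2 kcal/mol; eight in ten differences change by 0.5 kcal/mol or less; of 132 pairs with a lower member in electronic energy, that member is still the lower in the zero-point-corrected energy in 128, the other one in none, and the call is too close in 4; the pairs counted for the class include this pair.

Given a further pair from this class, take the difference in the zero-point-corrected energy to be its value in electronic energy: within 0.5 kcal/mol of that value eight times out of ten; the ranking is kept in 128 of 132 ranked pairs; one reaction energy alone shifts by 2.1 kcal/mol in the median, at least double the 0.2 kcal/mol of a difference; whether the harmonic treatment is right in itself, these counts do not say.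

Held against that rule, this pair's difference changes by 0.3 kcal/mol, within the rule's 0.5 kcal/mol; in electronic energy as in the zero-point-corrected energy, the lower reaction energy belongs to the propyl member.

How often such an estimate holds was counted on some computed cases of the class; for further cases it may hold less often.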